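Which bonds have to be made and broken in `CC[N-:5]/[N+:2](C)=[N:8]/C.CO[C:7]#[CH:1]>>CC[N:5]1[N:2](C)[N:8](C)[C:7](OC)=[CH:1]1`?

The step drawn here, read from left to right, is a 1,3-dipolar cycloaddition of an azimine to an alkyne.

Two bonds form, N8-C7 and N5-C1, and none of the drawn bonds breaks. N8-N2 drops to a single bond, and the triple bond C7-C1 becomes a double bond.

What does each molecule bring to these bonds? The azimine `CC[N-:5]/[N+:2](C)=[N:8]/C` is an open chain of three nitrogens. N5, at one end, bears the formal negative charge and an ethyl group. N2, in the middle, bears the formal positive charge and a methyl group. N8, at the other end, bears a methyl group. The alkyne `[CH:1]#[C:7]OC` is terminal: C7 bears a methoxy group, attached through its oxygen, and C1 bears one hydrogen.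

Which end meets which? The ethyl-bearing N5 is joined to the hydrogen-bearing C1, and the methyl-bearing N8 to the methoxy-bearing C7.

What is drawn as the product? It is `CCN1C=C(OC)N(C)N1C`, a five-membered ring of three adjacent nitrogens and two carbons, with no formal charge on any atom.

No structure was relaxed in a solvent model: each such model acts on the gas-phase geometries as they are; barriers are heights above the separated molecules; all barriers rest on electronic energies from B3LYP-D3(BJ)/def2-SVP.

The barrier of this step is 20.1 kcal/mol in the gas phase, 19.7 kcal/mol in a conductor-like polarizable continuum model of acetonitrile; the shift with the change of medium is -0.4 kcal/mol.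

Taking the 406 counted steps of the class together, eight of ten shifts lie from +1.4 kcal/mol to +5.9 kcal/mol, around a median of +3.6 kcal/mol; this step belongs to those counted and lies below that span.

With a further step of the class in view, the barrier in the conductor-like model of acetonitrile is estimated as the one in the gas phase plus 3.6 kcal/mol, plus or minus 2.3 kcal/mol, the farthest that the span runs from its median; the margin takes up the spread of the shift: how near a continuum model comes to a real solvent is another matter; the margin of this class is larger than half of its median shift (2.3 kcal/mol against 3.6 kcal/mol): in eight of ten counted steps the barrier shifts the same way, by +1.4 kcal/mol at one end and +5.9 kcal/mol at the other.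

With this step's own numbers the rule reads 20.1 kcal/mol plus 3.6 kcal/mol, or 23.7 kcal/mol; the barrier computed in the conductor-like model of acetonitrile is 19.7 kcal/mol, and that leaves 4.0 kcal/mol, outside the margin; the barrier in the gas phase, left as it is, lies 0.4 kcal/mol from the value computed in the conductor-like model of acetonitrile: nearer than the rule's estimate.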